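`[Au+:5]<-1(<-[C:2](C)#[C:1]1c1cc(ccc1[NH2:3])S(=O)(=O)N1[C@@H](CCc2c1cccc2)C)<-[C:4]1N(c2c(C)cccc2C)C=CN1c1c(C)cccc1C>>[Au:5](<-[C:4]1N(c2c(C)cccc2C)C=CN1c1c(cccc1C)C)[C:1]1c2cc(S(=O)(=O)N3[C@@H](CCc4ccccc34)C)ccc2[NH2+:3][C:2]=1C`

Begin at the far end of the drawing, with the tetrahydroquinoline: a benzene ring fused to a saturated ring, with a methyl group on the stereocentre beside the ring nitrogen. That nitrogen carries a sulfonyl group, and the sulfur links you to a second benzene ring. On this ring you find N3 as an amino group, para to the sulfonyl group. The ring carbon next to N3 carries the alkyne C1-C2, and C2 ends in a methyl group. Both alkyne carbons hold Au5 side-on, and there you reach the metal. The step is the attack of an ortho heteroatom on an aryl alkyne bound to gold. What else does Au5 carry? The ligands of Au5 at the start include a dixylyl imidazolylidene carbene. The source of both geometries and energies is OrbMol v2, a neural network potential. What changes in the drawing? As the drawing has it, C2-N3 forms while Au5-C2 breaks. At the end, C1, C2 and N3 belong to a ring fused to the benzene ring, an indole frame, with Au5 on C1 and two hydrogens still on N3. What charge does the system carry? The complex carries one positive charge in all, and no counterion was included.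

The drawing leaves the path open, and you walk it with questions. How far has N3 come along the way? At the transition state C2-N3 is 2.28 Å, in the second minimum 1.52 Å. How far does Au5 travel from C2? Au5-C2 moves from 2.23 Å through 2.73 Å at the saddle point to 3.07 Å. Where does the metal go instead? At the transition state Au5-C1 stands at 2.08 Å; it is 2.25 Å in the first minimum and 2.04 Å in the second minimum. The angle Au5-C1-C2 reads 107° in the transition structure, against 73° in the first minimum and 130° in the second minimum. What happens to the alkyne itself? C1-C2 moves from 1.23 Å in the first minimum to 1.26 Å at the saddle point and to 1.33 Å in the second minimum. And what does C4 do meanwhile, on the other side of Au5? In the first minimum Au5-C4 is 2.03 Å, at the saddle point 2.03 Å, in the second minimum 2.04 Å. At the saddle point the angle C4-Au5-C1 is 173°, in the second minimum 174°.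

What remains is the energy. OrbMol v2 aims to copy ωB97M-V/def2-TZVPD; a small network trained at this level on similar steps corrected the electronic energies. Now read the climb. Energies are gas-phase electronic energy, measured from the starting form. This step carries a barrier that comes to 16.0 kcal/mol. The path began from a single initial conformer. Behind the top, the second minimum faces a barrier that comes to 19.5 kcal/mol for the way back. Counted from the start, the final form is 3.5 kcal/mol lower. Zero-point energy is left out of the electronic energies. Just this step of the cycle was computed.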